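`C[C@@:2]1(c2cccc([N+](=O)[O-])c2)[CH2:5][C:3](=O)[O:6]1`

Note to self: look at C2 before anything else. It carries a methyl group and a phenyl ring with a nitro group in the meta position, and it is bonded to O6 and to the methylene carbon C5. C3, the carbonyl carbon, sits between C5 and O6. The reactant `C[C@@:2]1(c2cccc([N+](=O)[O-])c2)[CH2:5][C:3](=O)[O:6]1` has a four-membered ring. In this step C5-C3 breaks and C2-O6 breaks, while C5-C2 rises to a double bond and O6-C3 rises to a double bond. That leaves two fragments: the alkene `C=C(C)c1cccc([N+](=O)[O-])c1` and carbon dioxide.

From the structures one would expect positive character to build on C2 because it is tertiary and benzylic. The forecaster reasoned that this should lower the barrier. The meta nitro group should work slightly against that, and opening the small ring should help. For the overall energy one would expect a downhill step because carbon dioxide and a conjugated alkene should be stable fragments. The forecaster argued that trading two single bonds for two pi bonds should pay (a mistake, since that trade by itself normally costs energy), and that opening the ring should add to the supposed gain.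

Now, how high is the saddle point? What follows is electronic energy at ωB97M-V/def2-TZVP on geometries from B3LYP-D3(BJ)/def2-SVP in the gas phase wherever nothing else is named, with each barrier counted from the reactant at its lowest located minimum. Counted that way, the calculation finds a barrier of 38.9 kcal/mol in electronic energy above the reactant at its lowest located minimum at ωB97M-V/def2-TZVP//B3LYP-D3(BJ)/def2-SVP in the gas phase. On the climb: the blind forecast of 33.0 kcal/mol for the barrier in electronic energy above the reactant at its lowest located minimum at ωB97M-V/def2-TZVP//B3LYP-D3(BJ)/def2-SVP in the gas phase lies 5.9 kcal/mol under the calculated value. Across the whole step comes a reaction energy in electronic energy between the separate, relaxed molecules of the two sides at ωB97M-V/def2-TZVP//B3LYP-D3(BJ)/def2-SVP in the gas phase that comes to -7.6 kcal/mol. The blind forecast of -15.0 kcal/mol for the reaction energy in electronic energy between the separate, relaxed molecules of the two sides at ωB97M-V/def2-TZVP//B3LYP-D3(BJ)/def2-SVP in the gas phase lies 7.4 kcal/mol under the calculated value.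

Where does the count start? The end of the path offers a zero of its own. Measured from there, the climb comes out as a barrier of 38.9 kcal/mol in electronic energy above the minimum at the reactant end of the path at ωB97M-V/def2-TZVP//B3LYP-D3(BJ)/def2-SVP in the gas phase.

Next, the same geometries under other methods: the barrier in electronic energy above the reactant at its lowest located minimum in the gas phase, always with the saddle point and the minima on both sides as optimised at B3LYP-D3(BJ)/def2-SVP, comes to 32.4 kcal/mol at B3LYP-D3(BJ)/def2-SVP, 31.9 kcal/mol at B3LYP-D3(BJ)/6-31G(d), 41.0 kcal/mol at ωB97X-D/def2-SVP, 37.6 kcal/mol at ωB97X-D/def2-TZVP and 38.9 kcal/mol at ωB97M-V/def2-TZVP. Taken one at a time against the geometry's own level, going from B3LYP-D3(BJ)/def2-SVP to ωB97X-D/def2-SVP//B3LYP-D3(BJ)/def2-SVP, in electronic energy in the gas phase, raises the barrier, counted from the reactant at its lowest located minimum, by 8.6 kcal/mol. Likewise, going from B3LYP-D3(BJ)/def2-SVP to ωB97X-D/def2-TZVP//B3LYP-D3(BJ)/def2-SVP, in electronic energy in the gas phase, raises the barrier, counted from the reactant at its lowest located minimum, by 5.1 kcal/mol. For the last comparison, going from B3LYP-D3(BJ)/def2-SVP to B3LYP-D3(BJ)/6-31G(d)//B3LYP-D3(BJ)/def2-SVP, in electronic energy in the gas phase, moves the barrier, counted from the reactant at its lowest located minimum, by 0.6 kcal/mol, which counts as about the same.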